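Let us start with what you can read straight off the drawing. The reactant is `C/[CH:1]=[C:5](/O)[C@@H:3](C)[CH:9]=O`. C5 is the middle carbon: it carries a hydroxyl group, it is doubly bonded to C1 and singly bonded to C3. C1 bears a methyl group and a hydrogen. C3 bears a methyl group, a hydrogen and the formyl carbon C9, which has its own oxygen. So you have an enol with an aldehyde group hanging on the saturated carbon next to it.

Now look at the product, `C[C@@H:1]([CH:9]=O)/[C:5](O)=[CH:3]/C`. Where is the formyl group now? On C1. The whole step is `C/[CH:1]=[C:5](/O)[C@@H:3](C)[CH:9]=O>>C[C@@H:1]([CH:9]=O)/[C:5](O)=[CH:3]/C`. The bond C9-C1 forms, and the bond C3-C9 breaks. In the drawing, C3-C5 rises to a double bond, and C5-C1 drops to a single bond. The formyl carbon moves from one end of a three-carbon unit to the other, and C5 with its hydroxyl group stays in the middle. Count the reacting atoms: C1, C5, C3 and C9, and at the transition state they form a ring of four atoms.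

What is open? Where on the path does the transition state lie? How do the two bonds to C9 stand relative to each other there? And how high is the barrier?

Two conventions are needed for the walk. As to the electronic quantities, the charges are IAO charges and the bond orders are of Wiberg's kind, in the IAO basis. As to energies, unless something else is named, an energy here is an electronic energy at B3LYP-D3(BJ)/def2-SVP in the gas phase, and a barrier is counted from the minimum at the reactant end of the path.

Begin at the reactant end and watch C9, with its old partner C3 on one side and its new partner C1 on the other. In the calculation, at 2% of the stretch of the path in which the bonds change the electronic energy at B3LYP-D3(BJ)/def2-SVP in the gas phase is 13.0 kcal/mol above the minimum at the reactant end of the path, with C9-C1 at 2.52 Å (bond order 0.09), C3-C9 at 1.57 Å (0.91).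

Now move to the middle of the stretch and keep your eyes on the same two distances. What does C9 hold on to there? The computed path shows that at 49% of that stretch the energy is 47.4 kcal/mol, with C9-C1 at 1.99 Å (bond order 0.49), C3-C9 at 2.00 Å (0.46).

Where is the top? According to the calculation, the transition state comes at 48% of the stretch of the path in which the bonds change. By the progress of the bonds, judged by how far the bond changes have come, the transition state is central.

And the two bonds to C9 at that place? Here C3-C9 and C9-C1 are about equally far along at the transition state. Does the path pause anywhere on its way? The computed profile says that the path has a single stage.

That leaves the height. For the path itself the calculation gives a barrier of 47.5 kcal/mol in electronic energy above the minimum at the reactant end of the path at B3LYP-D3(BJ)/def2-SVP in the gas phase. With the second method on the same geometries you get a barrier of 50.5 kcal/mol in electronic energy above the minimum at the reactant end of the path at ωB97M-V/def2-TZVP//B3LYP-D3(BJ)/def2-SVP in the gas phase.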